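Look first at what hangs on the ring of `[CH2:2]=[CH:4][CH2:10][O:6][c:5]1c[cH:9][cH:7][c:12](-c2cccc(F)c2)[cH:8]1`. C5 carries the ether oxygen O6 with its allyl chain, and C12 carries the fluorophenyl group. C8, a ring carbon with one hydrogen, sits between those two carbons. The new bond C8-C2 forms at that spot, and O6-C10 breaks. C5-O6 rises to a double bond, C10-C4 rises to a double bond, and C4-C2 drops to a single bond. The product `[CH2:10]=[CH:4][CH2:2][C@@H:8]1[C:5](=[O:6])C=[CH:9][CH:7]=[C:12]1c1cccc(F)c1` is a cyclohexadienone with the allyl group on C8. In the transition state, six of the labelled atoms form a ring with a chair shape.

From these structures, the forecaster reasoned that the shift should be slow, since the benzene ring would be partly given up at the transition state. It expected the fluorophenyl group to help slightly by conjugating with the growing diene. It also expected that group to get in the way at C8, and it judged that the two effects would roughly cancel. The barrier should then lie close to that of the parent ether. The forecaster expected the product to lie above the ether. It reasoned that the benzene ring would be traded for a linearly conjugated dienone, even with a new carbon-carbon bond and a carbonyl group in exchange.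

Barriers are counted from the reactant at its lowest located minimum; unless something else is named they are given in electronic energy, in the gas phase, at ωB97M-V/def2-TZVP//B3LYP-D3(BJ)/def2-SVP. The calculation gives this shift a barrier in electronic energy above the reactant at its lowest located minimum at ωB97M-V/def2-TZVP//B3LYP-D3(BJ)/def2-SVP in the gas phase that comes to 39.6 kcal/mol. The blind forecast of 33.0 kcal/mol for the barrier in electronic energy above the reactant at its lowest located minimum at ωB97M-V/def2-TZVP//B3LYP-D3(BJ)/def2-SVP in the gas phase was 6.6 kcal/mol too low.

Now the other kinds of energy, starting from that bare electronic number. First comes zero-point energy, with a barrier in electronic energy with zero-point energy above the reactant at its lowest located minimum at ωB97M-V/def2-TZVP//B3LYP-D3(BJ)/def2-SVP in the gas phase that comes to 38.3 kcal/mol. Enthalpy is next, and going from electronic energy to enthalpy at B3LYP-D3(BJ)/def2-SVP in the gas phase lowers the barrier, counted from the reactant at its lowest located minimum, by 1.7 kcal/mol.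

The free energy of activation is the difference in free energy between the transition state and the reactant, the quantity a rate depends on. The harmonic treatment arrives at a barrier in free energy (harmonic, 1 atm) above the reactant at its lowest located minimum at ωB97M-V/def2-TZVP//B3LYP-D3(BJ)/def2-SVP in the gas phase that comes to 39.2 kcal/mol. Treating the low modes after Grimme gives a barrier in free energy (low modes after Grimme, 1 atm) above the reactant at its lowest located minimum at ωB97M-V/def2-TZVP//B3LYP-D3(BJ)/def2-SVP in the gas phase that comes to 38.8 kcal/mol. A change of standard state on the harmonic treatment gives a barrier in free energy (harmonic, 1 M) above the reactant at its lowest located minimum at ωB97M-V/def2-TZVP//B3LYP-D3(BJ)/def2-SVP in the gas phase that comes to 39.2 kcal/mol. The same change with the Grimme treatment gives a barrier in free energy (low modes after Grimme, 1 M) above the reactant at its lowest located minimum at ωB97M-V/def2-TZVP//B3LYP-D3(BJ)/def2-SVP in the gas phase that comes to 38.8 kcal/mol.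

Where does the count start? The minimum at the reactant end of the path is a starting point of its own, and from there the climb comes out as a barrier in electronic energy above the minimum at the reactant end of the path at ωB97M-V/def2-TZVP//B3LYP-D3(BJ)/def2-SVP in the gas phase that comes to 38.8 kcal/mol.

Last, the product side. Between the ether and the dienone, the calculation places an 8.4 kcal/mol reaction energy in electronic energy between the separate, relaxed molecules of the two sides at ωB97M-V/def2-TZVP//B3LYP-D3(BJ)/def2-SVP in the gas phase. The blind forecast of 11.0 kcal/mol for the reaction energy in electronic energy between the separate, relaxed molecules of the two sides at ωB97M-V/def2-TZVP//B3LYP-D3(BJ)/def2-SVP in the gas phase was 2.6 kcal/mol too high.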